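The forecaster saw only the structures, the bonds that change, the level and the medium, and it saw no number of the calculation. The step as drawn is `C[N-:6][N+:2]#[C:7]C(F)(F)F.CC[C:9]#[CH:8]>>CC[c:9]1[n:6](C)[n:2][c:7](C(F)(F)F)[cH:8]1`. As drawn, from left to right, this step is a 1,3-dipolar cycloaddition of a nitrile imine to an alkyne. Partner A is `C[N-:6][N+:2]#[C:7]C(F)(F)F`, which bears N2, N6 and C7, and partner B is `[CH:8]#[C:9]CC`, which bears C8 and C9. In partner A, C7 carries the trifluoromethyl group and N6 carries the methyl group. In partner B, C9 carries the ethyl group and C8 carries a hydrogen. The new bonds C7-C8 and N6-C9 form, and the drawn product is a five-membered ring of N2, N6, C9, C8 and C7.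

The forecaster thought that the trifluoromethyl group would lower the empty orbital of partner A and speed the addition to an alkyl alkyne. It reasoned that partner B would be only a moderate reactant without any activating group. It thought that counting from the complex would add to the barrier. The forecaster judged the height of the barrier from these three points. It reasoned that C7 and C8 would have the largest frontier coefficients. The forecaster expected C7-C8 to be the shorter of the two forming contacts, and it expected N6-C9 to stay the longer one. The forecaster expected a strongly exothermic step with long forming distances. It concluded that the saddle point should resemble the reactants and lie early.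

The calculation starts with the course of the path. The path has a single stage, and its saddle point has a single imaginary frequency of 312i cm-1. The next question is how high that saddle point stands. What follows is electronic energy at B3LYP-D3(BJ)/def2-TZVP on geometries from B3LYP-D3(BJ)/def2-SVP in the gas phase wherever nothing else is named, with each barrier counted from the complex of the two partners. A first figure is a 3.5 kcal/mol barrier in electronic energy above the separated molecules at B3LYP-D3(BJ)/def2-SVP in the gas phase. The step itself has a 10.0 kcal/mol barrier in electronic energy above the complex of the two partners at B3LYP-D3(BJ)/def2-TZVP//B3LYP-D3(BJ)/def2-SVP in the gas phase. The blind forecast of 13.0 kcal/mol for the barrier in electronic energy above the complex of the two partners at B3LYP-D3(BJ)/def2-TZVP//B3LYP-D3(BJ)/def2-SVP in the gas phase was 3.0 kcal/mol too high. Over the whole step the calculation has a reaction energy in electronic energy between the minima at the two ends of the path at B3LYP-D3(BJ)/def2-TZVP//B3LYP-D3(BJ)/def2-SVP in the gas phase that comes to -104.6 kcal/mol.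

Reshaping the two molecules has its price: the electronic distortion energy of partner A at B3LYP-D3(BJ)/def2-SVP in the gas phase, 10.0 kcal/mol, is larger than that of partner B, 3.8 kcal/mol. Beside this stands an electronic interaction energy of -10.4 kcal/mol between the two distorted partners at the transition state at B3LYP-D3(BJ)/def2-SVP in the gas phase. In the frontier orbitals, the gap from the HOMO of partner A to the LUMO of partner B at B3LYP-D3(BJ)/def2-SVP, 8.1 eV, is larger than the gap from the HOMO of partner B to the LUMO of partner A at B3LYP-D3(BJ)/def2-SVP, 5.8 eV.

The geometry of the saddle point comes next, one forming contact at a time. The optimised structure has C7-C8 at 2.28 Å at the transition state. The forecast of 2.20 Å for C7-C8 was 0.08 Å too short, which counts as a hit. For the other forming contact the calculation has N6-C9 at 2.59 Å. The forecast of 2.45 Å for N6-C9 was 0.14 Å too short, which counts as a hit. The closed ring has C7-C8 at 1.41 Å at the product end of the path and N6-C9 at 1.37 Å. The motion across the saddle point divides as follows: C7-C8 makes up 78% of the stretching of the two forming bonds in the imaginary mode, and N6-C9 makes up 22% of the stretching of the two forming bonds in the imaginary mode.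

Electron counts and bond orders describe the same structure. The charges are IAO charges and the bond orders are of Wiberg's kind, in the IAO basis, at B3LYP-D3(BJ)/def2-SVP. Partner A has taken up 0.03 e of charge at the transition state, and partner B has given up 0.03 e of charge at the transition state. The new bonds appear with C7-C8 with a bond order of 0.23 at the transition state and N6-C9 with a bond order of 0.14. The bonds already present in the partners stand as N2-N6 with a bond order of 1.56, C7-N2 with a bond order of 1.98 and C8-C9 with a bond order of 2.65. Measured against the whole change, C7-C8 stands at 17% of its change in bond order, and N6-C9 stands at 11% of its change in bond order. The two forming bonds have made 14% of their change in bond order on average. The calculation assigns a synchronicity of 0.80 at the transition state. Along the path N6-C9 lags behind C7-C8. As for the position of the saddle point on the path, the blind forecast that the transition state would be early holds: the saddle point is early.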